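Across `C1CC1[C:5]([CH:6]=[CH2:9])=[CH2:8].O=C[CH:7]=[CH2:1]>>O=C[C@H:7]1[CH2:8][C:5](C2CC2)=[CH:6][CH2:9][CH2:1]1`, two bonds have to be made, C9-C1 and C8-C7, and the breaking falls on three double bonds. As drawn, from left to right, this step is a Diels-Alder reaction.

What are the two molecules on the left? One, `[CH2:9]=[CH:6][C:5](=[CH2:8])C1CC1`, is a chain of four carbons, C9, C6, C5 and C8, with the double bonds C9-C6 and C5-C8 on either side of the single bond C6-C5. The other, `[CH2:1]=[CH:7]C=O`, is propenal, an aldehyde with the double bond C1-C7.

What sits at the reacting atoms? C9, C8 and C1 are methylene ends. C6 carries one hydrogen. C5 carries a cyclopropyl ring of three carbons, and C7 carries one hydrogen and the formyl group.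

What stands on the right? The product `O=C[C@@H:7]1[CH2:1][CH2:9][CH:6]=[C:5](C2CC2)[CH2:8]1` is a single molecule, a cyclohexene whose ring of six carbons runs C7, C8, C5, C6, C9, C1. C9-C6, C5-C8 and C1-C7 each drop to a single bond. C6-C5 rises to a double bond. C7 is a new stereocentre, drawn in one configuration.

The comparison is of electronic energies in the gas phase; both levels are run on one set of geometries, from B3LYP-D3(BJ)/def2-SVP; a reaction energy is the difference between the separate, relaxed molecules of the two sides. The reaction energy of this step is -44.1 kcal/mol at M06-2X/def2-TZVP, -45.9 kcal/mol at ωB97M-V/def2-TZVP; that is a shift of -1.8 kcal/mol. Within the class, over 4,069 counted steps, the shift has its median at -2.7 kcal/mol; -4.1 kcal/mol to -1.8 kcal/mol holds eight of ten; this step, one of those counted, lies at the upper end of that span. On a further step of the class, take 2.7 kcal/mol off the value at M06-2X/def2-TZVP, and the result estimates that step's reaction energy at ωB97M-V/def2-TZVP, usually to within 1.4 kcal/mol (how far that span reaches from its median); what the margin covers is the shift's spread among the counted steps, not the error of either level. This step by the rule: -44.1 kcal/mol less 2.7 kcal/mol comes to -46.8 kcal/mol, where ωB97M-V/def2-TZVP gives -45.9 kcal/mol; the difference, 0.9 kcal/mol, is inside the margin.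

How often such an estimate holds was counted on some computed cases of the class; for further cases it may hold less often.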